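`N#C[C:8]1=[C:7](c2ccc(Cl)cc2)[O:9][C:10](=[O:6])[C:5]1=[O:3]>>N#C[C:8]([C:7](c1ccc(Cl)cc1)=[O:9])=[C:5]=[O:3].[C-:10]#[O+:6]`

`CCC[C:7]1=[C:8](C#N)[C:5](=[O:3])[C:10](=[O:6])[O:9]1>>CCC[C:7]([C:8](C#N)=[C:5]=[O:3])=[O:9].[C-:10]#[O+:6]`

Each of the two reactions drawn here, read from left to right, is a loss of carbon monoxide from a furan-2,3-dione to an alpha-oxoketene.

The single change between the two structures is the group on C7: the 4-chlorophenyl member has a benzene ring there, joined through one ring carbon and with chlorine on the carbon opposite, and the propyl member has a straight chain of three carbons, joined through its end carbon. Each reactant is a five-membered ring with one oxygen atom in it. Round the ring, O9 links C7 to C10, C10 is bonded to C5, C5 to C8, and C8 is double-bonded to C7. C10 bears O6 and C5 bears O3, both as carbonyl oxygens, and C8 bears the cyano group. In both reactions two bonds break, O9-C10 and C10-C5, and no bond forms. These two bonds hold C10 in the ring, and it leaves with O6 as carbon monoxide, in which C10-O6 is drawn as a triple bond. The ring opens to a chain. O9-C7 rises to a double bond, giving a ketone carbonyl at C7. C8-C7 drops to a single bond. C5-C8 rises to a double bond, and C8, C5 and O3 make up the ketene unit of the organic product. The varied group sits on C7, which loses no bond, and C7 is next to O9, which loses C10.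

A barrier means, for both members, the height above the reactant at its lowest located minimum; every barrier below is an electronic energy in the gas phase; each structure is the one optimised at B3LYP-D3(BJ)/def2-SVP, whatever the level of its energy; two barriers that lie 1.0 kcal/mol or less apart count as too close to call.

The 4-chlorophenyl member comes to a barrier of 32.7 kcal/mol at B3LYP-D3(BJ)/def2-SVP, the propyl member to one of 28.5 kcal/mol, a gap of 4.2 kcal/mol with the propyl member as the lower.

The 4-chlorophenyl member's barrier stands at 29.2 kcal/mol and the propyl member's at 27.0 kcal/mol at ωB97M-V/def2-TZVP; the gap is 2.2 kcal/mol, and the lower barrier is the propyl member's.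

From B3LYP-D3(BJ)/def2-SVP to ωB97M-V/def2-TZVP the 4-chlorophenyl member's barrier moves by -3.5 kcal/mol and the propyl member's by -1.5 kcal/mol; the gap, the propyl member's barrier less the 4-chlorophenyl member's, goes from -4.2 kcal/mol to -2.2 kcal/mol: a move of 2.0 kcal/mol.

Among 365 counted pairs that 258 reactions of the class form, by size, the median move is 0.7 kcal/mol for a barrier and 0.5 kcal/mol for a gap, and eight gaps of ten move by 1.8 kcal/mol or less; the order that is called at B3LYP-D3(BJ)/def2-SVP, in 208 pairs, stands at ωB97M-V/def2-TZVP in 181, is turned round in 2 and is too close to call in 25; this pair is one of those counted.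

When a further pair of the class is taken up, take the gap at B3LYP-D3(BJ)/def2-SVP as the estimate of the gap at ωB97M-V/def2-TZVP, usually to within 1.8 kcal/mol; against a gap's 0.5 kcal/mol, a barrier's own median move is 0.7 kcal/mol: more, but not twice as much; none of these numbers says how accurate either level is.

Here the gap moves by 2.0 kcal/mol, which is beyond the allowance of 1.8 kcal/mol; the order of the two holds, with the propyl member the lower at B3LYP-D3(BJ)/def2-SVP as at ωB97M-V/def2-TZVP.

How often such an estimate holds was counted on some computed cases of the class; for further cases it may hold less often.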